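Start with what sits at the reacting atoms in this step, `C[CH2:5][CH:3](O)[CH:2](C)[CH:4]=O>>C/[CH:2]=[CH:3]/O.C[CH2:5][CH:4]=O`: C3 carries a hydroxyl group and one hydrogen, C2 carries a methyl group and one hydrogen, C4 is an aldehyde carbon with its oxygen and its hydrogen, and C5 is a methylene carbon with a methyl group on it. The steps of its class are taken from two public data sets and computed anew: those in which the same pattern of bonds between the same elements forms, breaks and changes in order.

What is the reactant? It is `C[CH2:5][CH:3](O)[CH:2](C)[CH:4]=O`, a hydroxy aldehyde: one open chain of five carbons with a methyl branch on C2. Walk along that chain from the aldehyde end. C4 is bonded to C2, C2 to C3, and C3 to C5, so the four reacting atoms stand in a row, with C4 and C5 at its two ends and C2 and C3 in the middle. The hydroxyl group sits on one of the middle atoms, and the aldehyde oxygen sits on an end atom.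

What has to change along that row? Two bonds break: C3-C5 and C2-C4. One bond forms, C5-C4, and it joins the two ends of the row. The middle bond, C3-C2, rises to a double bond. At the saddle point the reacting atoms form a ring of four atoms: C2, C3, C5 and C4.

And what comes out? Two molecules leave this one step. The new bond C5-C4 gives `C[CH2:5][CH:4]=O`, propanal, in which the aldehyde carbon C4 now bears the ethyl group. The new double bond gives `C/[CH:2]=[CH:3]/O`, an enol, with the methyl group on C2 and the hydroxyl group on C3.

On geometries from B3LYP-D3(BJ)/def2-SVP throughout: electronic energies in the gas phase, with barriers from the minimum at the reactant end of the path. -0.2 kcal/mol: by so much this step's barrier moves from B3LYP/def2-SVP, 76.7 kcal/mol, to B3LYP-D3(BJ)/def2-SVP, 76.5 kcal/mol. Eight of ten of the 413 steps of its class computed alike show a move between -1.3 kcal/mol and +0.1 kcal/mol, with a median of -0.5 kcal/mol: this step lies inside that span. Between B3LYP/def2-SVP and B3LYP-D3(BJ)/def2-SVP the class's median move is small, -0.5 kcal/mol: on a next step of this class computed alike it is the allowance that counts: 0.8 kcal/mol around the barrier at B3LYP/def2-SVP with the median added, as in eight of ten or more of these steps. For this step the sum is 76.2 kcal/mol and the barrier at B3LYP-D3(BJ)/def2-SVP 76.5 kcal/mol: 0.3 kcal/mol apart, within the allowance; without the median added the miss is 0.2 kcal/mol; this step is itself among the 413 steps counted.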